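`CN(C)C(=O)[C@@H:6]([CH3:8])[O:4][CH:1]=[O:7]`

Two bonds have to break and one has to form. H8-C8 breaks, C6-O4 breaks, and H8-O7 forms. Beside these, as the drawn structures show, C8-C6 rises to a double bond, O4-C1 rises to a double bond, and C1-O7 drops to a single bond. The reactant `CN(C)C(=O)[C@@H:6]([CH3:8])[O:4][CH:1]=[O:7]` carries a formate group on C6 through O4, a methyl group whose carbon is C8, and the dimethylamide group. The formyl oxygen O7 takes up H8 from C8 while O4 leaves C6, and the molecule parts into `CN(C)C(=O)[CH:6]=[CH2:8]` and `[O:4]=[CH:1][OH:7]`. At the transition state the reacting atoms form a ring of six atoms, with the amide carbonyl group s-cis to the forming C8-C6 double bond.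

How high is the saddle point above the reactant? And how does the answer depend on the kind of energy in which it is quoted? A convention is needed before any value can be given: barriers are counted from the reactant at its lowest located minimum; unless something else is named they are given in electronic energy, in the gas phase, at ωB97M-V/def2-TZVP//B3LYP-D3(BJ)/def2-SVP.

Under that convention the elimination has a 52.3 kcal/mol barrier in electronic energy above the reactant at its lowest located minimum at ωB97M-V/def2-TZVP//B3LYP-D3(BJ)/def2-SVP in the gas phase. This is the bare quantity, and the other kinds of energy are reached from it one at a time.

What does the zero-point energy do? Here going from electronic energy to electronic energy with zero-point energy at B3LYP-D3(BJ)/def2-SVP in the gas phase lowers the barrier, counted from the reactant at its lowest located minimum, by 4.5 kcal/mol. The step then shows a 47.8 kcal/mol barrier in electronic energy with zero-point energy above the reactant at its lowest located minimum at ωB97M-V/def2-TZVP//B3LYP-D3(BJ)/def2-SVP in the gas phase.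

The enthalpy of activation is the difference in enthalpy between the transition state and the reactant, which holds the thermal contributions on both sides. For this step going from electronic energy to enthalpy at B3LYP-D3(BJ)/def2-SVP in the gas phase lowers the barrier, counted from the reactant at its lowest located minimum, by 4.5 kcal/mol. The result is a 47.8 kcal/mol barrier in enthalpy above the reactant at its lowest located minimum at ωB97M-V/def2-TZVP//B3LYP-D3(BJ)/def2-SVP in the gas phase.

What does the step to the free energy bring? In the harmonic treatment going from electronic energy to free energy (harmonic, 1 atm) at B3LYP-D3(BJ)/def2-SVP in the gas phase lowers the barrier, counted from the reactant at its lowest located minimum, by 4.6 kcal/mol. The calculation arrives at a 47.7 kcal/mol barrier in free energy (harmonic, 1 atm) above the reactant at its lowest located minimum at ωB97M-V/def2-TZVP//B3LYP-D3(BJ)/def2-SVP in the gas phase.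

Two further choices remain within the free energy. One is the handling of the low modes, for which the computed value is a 47.7 kcal/mol barrier in free energy (low modes after Grimme, 1 atm) above the reactant at its lowest located minimum at ωB97M-V/def2-TZVP//B3LYP-D3(BJ)/def2-SVP in the gas phase. The other is the standard state, and with that changed as well the same saddle point stands at a 47.7 kcal/mol barrier in free energy (low modes after Grimme, 1 M) above the reactant at its lowest located minimum at ωB97M-V/def2-TZVP//B3LYP-D3(BJ)/def2-SVP in the gas phase.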